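Notes to self on the step `COC(=O)[N-:1][N+:9](C)=[CH2:2].C1CC1[CH:5]=[CH2:6]>>COC(=O)[N:1]1[N:9](C)[CH2:2][CH2:6][C@H:5]1C1CC1`. N1 carries the formal negative charge and bears the methyl ester group. N9 carries the formal positive charge and a methyl group, and it is double-bonded to the methylene end C2. On the other partner, C5 bears the cyclopropyl ring, and C6 is the unsubstituted terminal carbon of the alkene.

The step drawn here, read from left to right, is a 1,3-dipolar cycloaddition of an azomethine imine to an alkene.

Two bonds form: C2-C6 and N1-C5. C2-N9 drops to a single bond, and C6-C5 drops to a single bond. In the product `COC(=O)N1[C@H](C2CC2)CCN1C` that gives a five-membered ring with both nitrogens in it.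

What should the climb look like from the drawing alone? The forecaster reasoned that the ester group should stabilise the dipole's ground state and should thereby raise the barrier against a bare dipole. It also expected only a small push from the cyclopropyl group. For the overall energy, the forecaster reasoned that trading two pi bonds for two sigma bonds should release energy. It expected the dipole's lost charge delocalisation to cost some of that gain. It expected the ester's conjugation with the nitrogen to be partly retained. The forecaster concluded that the step should run clearly downhill.

Time for energies. Unless something else is named, barriers are counted from the separated molecules and given in electronic energy, in the gas phase, at ωB97M-V/def2-TZVP//B3LYP-D3(BJ)/def2-SVP. On that count the step needs a barrier of 8.5 kcal/mol above the separated molecules, in electronic energy at ωB97M-V/def2-TZVP//B3LYP-D3(BJ)/def2-SVP in the gas phase. On the barrier, the blind forecast of 17.0 kcal/mol for the barrier in electronic energy above the separated molecules at ωB97M-V/def2-TZVP//B3LYP-D3(BJ)/def2-SVP in the gas phase came out 8.5 kcal/mol too high.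

The two partners also form a complex, and that minimum is a second place to count from. From there the step has a barrier of 15.0 kcal/mol above the complex of the two partners, in electronic energy at ωB97M-V/def2-TZVP//B3LYP-D3(BJ)/def2-SVP in the gas phase. The distance between the two zeros can also be read at the level of the geometries. Counted from the complex of the two partners the barrier in electronic energy at B3LYP-D3(BJ)/def2-SVP in the gas phase is 8.6 kcal/mol higher than counted from the separated molecules. The depth of the complex is no sharp number here: in a double-zeta basis close partners borrow each other's basis functions, and that lowers both the complex and the transition state by a few kcal/mol against the separated molecules. Next, keep the structures and change the method.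

One set of structures, the saddle point and the minima on both sides as optimised at B3LYP-D3(BJ)/def2-SVP, gives a barrier in electronic energy above the separated molecules in the gas phase of 3.1 kcal/mol at B3LYP-D3(BJ)/def2-SVP, 6.0 kcal/mol at PBE0-D3(BJ)/def2-TZVP, 5.5 kcal/mol at ωB97X-D/def2-SVP, 9.7 kcal/mol at ωB97X-D/def2-TZVP and 8.5 kcal/mol at ωB97M-V/def2-TZVP. Measured against the geometry's own level, going from B3LYP-D3(BJ)/def2-SVP to PBE0-D3(BJ)/def2-TZVP//B3LYP-D3(BJ)/def2-SVP, in electronic energy in the gas phase, raises the barrier, counted from the separated molecules, by 2.9 kcal/mol, and going from B3LYP-D3(BJ)/def2-SVP to ωB97X-D/def2-SVP//B3LYP-D3(BJ)/def2-SVP, in electronic energy in the gas phase, raises the barrier, counted from the separated molecules, by 2.4 kcal/mol. Then comes the third shift: going from B3LYP-D3(BJ)/def2-SVP to ωB97X-D/def2-TZVP//B3LYP-D3(BJ)/def2-SVP, in electronic energy in the gas phase, raises the barrier, counted from the separated molecules, by 6.6 kcal/mol.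

Last, where the step leads. The path shows a -37.2 kcal/mol reaction energy between the minima at the two ends of the path, in electronic energy at B3LYP-D3(BJ)/def2-SVP in the gas phase. It also shows a -41.1 kcal/mol reaction energy between the minima at the two ends of the path, in electronic energy at ωB97M-V/def2-TZVP//B3LYP-D3(BJ)/def2-SVP in the gas phase. The two sides have a -48.6 kcal/mol reaction energy between the separate, relaxed molecules of the two sides, in electronic energy at ωB97M-V/def2-TZVP//B3LYP-D3(BJ)/def2-SVP in the gas phase. The blind forecast of -30.0 kcal/mol for the reaction energy in electronic energy between the separate, relaxed molecules of the two sides at ωB97M-V/def2-TZVP//B3LYP-D3(BJ)/def2-SVP in the gas phase came out 18.6 kcal/mol too high.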